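`F[C:4]F.O=C(C(F)(F)F)[C:1]1=[CH:2]CCC1`

The bonds that have to be made or changed, C4-C1, C4-C2 and C1-C2, are read from `F[C:4]F.O=C(C(F)(F)F)[C:1]1=[CH:2]CCC1>>O=C(C(F)(F)F)[C@@:1]12CCC[C@@H:2]1[C:4]2(F)F`. The step drawn here, read from left to right, is an addition of a singlet carbene to an alkene (cyclopropanation). The left side holds two molecules. One is difluorocarbene, whose carbon, C4, is drawn neutral and with two bonds. The other is a ketone built on a cyclopentene ring, with the ring's double bond between C1 and C2. At C1 sits the carbonyl group, and the carbonyl carbon bears a trifluoromethyl group on its far side. C1 has no hydrogen, whereas C2 carries one, so the two ends of the double bond are unlike. The right side holds one molecule, `O=C(C(F)(F)F)[C@@:1]12CCC[C@@H:2]1[C:4]2(F)F`. C4 forms a new bond to C1 and a new bond to C2, so two bonds form, and both start from the same carbon. C1-C2 drops to a single bond; the drawing shows no atom parting from another, so nothing breaks outright. C4 has four bonds on the right, where it had two on the left. The product contains a three-membered ring fused to a five-membered ring, and the edge shared by the two rings is C1-C2. On the right, C1 is a quaternary carbon, and both C1 and C2 are drawn as stereocentres with a defined configuration. Throughout this class two molecules become one; geometries, harmonic frequencies and energies are all computed at B3LYP-D3(BJ)/def2-SVP in the gas phase; each reaction energy is the difference between the separate, relaxed molecules of the two sides: what the product side has, less what the reactant side has; each species counts as an ideal gas at 1 atm, 298.15 K. A correction of +17.1 kcal/mol leads from this step's reaction energy of -52.1 kcal/mol in electronic energy to -35.0 kcal/mol in free energy. By itself the entropy term is +14.0 kcal/mol: of two molecules' translation and rotation only one molecule's is left in the product; beside the entropy term stands +3.1 kcal/mol of zero-point energy and thermal enthalpy. Taking every class together, over 22,021 computed steps in which two molecules become one, none larger than 28 non-hydrogen atoms, the median of the corrections is +18.1 kcal/mol and four in five fall between +16.1 kcal/mol and +19.7 kcal/mol; for a similar step of a class not counted here: add 18.1 kcal/mol to its electronic reaction energy; margin 2.0 kcal/mol. That count is mostly of cycloadditions, though, and a whole class of any kind can lie outside its margin, often at about 15 kcal/mol. Within the class, over 134 counted steps, the correction has its median at +16.7 kcal/mol; +16.1 kcal/mol to +17.2 kcal/mol holds four of five; this step lies inside that range. For a further step of the class: add 16.7 kcal/mol to its electronic reaction energy to obtain the one in free energy; margin 0.6 kcal/mol, that range's farthest reach from its median; it is the correction's spread that the margin measures: how accurate the reaction energy is at this level is another matter. Worked on this step, the rule by the count of molecules gives -34.0 kcal/mol; computed: -35.0 kcal/mol; 1.0 kcal/mol apart, inside the count's margin of 2.0 kcal/mol. The class's rule, worked likewise: -52.1 kcal/mol plus 16.7 kcal/mol gives -35.4 kcal/mol, 0.4 kcal/mol from the computed -35.0 kcal/mol, inside the class's margin of 0.6 kcal/mol; here the class's rule comes nearer.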